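`C1CC1[C:4]#[N+:2][CH2-:9].C1CC[C:7](=[O:8])C1`

Two bonds have to be made here, C4-C7 and C9-O8, in the reaction `C1CC1[C:4]#[N+:2][CH2-:9].C1CC[C:7](=[O:8])C1>>C1CC[C:7]2(C1)[C:4](C1CC1)=[N:2][CH2:9][O:8]2`. No bond is drawn as broken. C7-O8 drops to a single bond, N2-C4 drops from a triple to a double bond, and a new ring closes through C7, C4, N2, C9 and O8. As drawn, from left to right, this step is a 1,3-dipolar cycloaddition of a nitrile ylide to a carbonyl group. Partner A is `[CH2-:9][N+:2]#[C:4]C1CC1`, which bears N2, C4 and C9, and partner B is `[O:8]=[C:7]1CCCC1`, which bears C7 and O8.

Now read the groups off the drawing. A cyclopropyl group stands on C4, and C7 is the carbonyl carbon of the cyclopentanone ring. The product has two five-membered rings sharing one carbon atom, with the three-membered ring hanging on the new one. What should you ask next? How far have the two new bonds come at the saddle point? Which partner gives electrons? What does it cost to bend each molecule into shape, and how high is the barrier?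

Start with the geometry. The optimised saddle point has lengths of 2.12 Å for C4-C7 and 2.34 Å for C9-O8 at the transition state. Compare the finished bonds, with C4-C7 measuring 1.52 Å at the product end of the path and C9-O8 measuring 1.42 Å.

How far has each bond come? Charges are IAO charges and bond orders are Wiberg bond orders in the IAO basis, at B3LYP-D3(BJ)/def2-SVP. The calculation finds C4-C7 with a bond order of 0.38 at the transition state and C9-O8 with a bond order of 0.19. Beside them stand C7-O8 with a bond order of 1.58 and C9-N2 with a bond order of 1.56. In terms of progress, C4-C7 has made 39% of its change in bond order, and C9-O8 has made 20% of its change in bond order. At the transition state, C9-O8 is less advanced than C4-C7. Where does this point lie on the path? The saddle point is early, and the path has a single stage.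

Which partner gives electrons, then? Partner A has given up 0.27 e of charge at the transition state, and partner B has taken up 0.27 e of charge at the transition state. Turn to the frontier orbitals and you find that the gap from the HOMO of partner B to the LUMO of partner A at B3LYP-D3(BJ)/def2-SVP, 6.4 eV, is larger than the gap from the HOMO of partner A to the LUMO of partner B at B3LYP-D3(BJ)/def2-SVP, 4.7 eV.

Now the energies. What follows is electronic energy at ωB97M-V/def2-TZVP on geometries from B3LYP-D3(BJ)/def2-SVP in the gas phase, with each barrier counted from the separated molecules, wherever nothing else is named. What does the bending cost? Partner A needs 13.1 kcal/mol of electronic energy to distort partner A into its transition-state shape at B3LYP-D3(BJ)/def2-SVP in the gas phase. Partner B needs 11.3 kcal/mol of electronic energy to distort partner B into its transition-state shape at B3LYP-D3(BJ)/def2-SVP in the gas phase. Against that stands an electronic interaction energy of -19.5 kcal/mol between the two distorted partners at the transition state at B3LYP-D3(BJ)/def2-SVP in the gas phase. The 13.1 kcal/mol of electronic energy to distort partner A, the 11.3 kcal/mol of electronic energy to distort partner B and the electronic interaction energy of -19.5 kcal/mol between them add up to the barrier of 4.9 kcal/mol in electronic energy above the separated molecules at B3LYP-D3(BJ)/def2-SVP in the gas phase.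

How high is the climb, then? The calculation gives a 6.6 kcal/mol barrier in electronic energy above the separated molecules at ωB97M-V/def2-TZVP//B3LYP-D3(BJ)/def2-SVP in the gas phase. And where does the step end? You arrive at a reaction energy of -57.8 kcal/mol in electronic energy between the separate, relaxed molecules of the two sides at ωB97M-V/def2-TZVP//B3LYP-D3(BJ)/def2-SVP in the gas phase.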